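The question is what the barrier of this step comes to, and how that number shifts with the starting point of the count, the level of theory and the medium.

The sulfide `C[S:4]CC1OCCO1` has its sulfur S4 between a methyl group and a methylene group. That methylene is attached to a ring. The ring has five atoms, two of them oxygen, and the carbon that bears the methylene lies between those two oxygens. The alkyl bromide `COC[CH2:8][Br:7]` has its bromine Br7 on the methylene carbon C8, whose other neighbour is a second methylene carrying a methoxy group.

As drawn, the step reads `C[S:4]CC1OCCO1.COC[CH2:8][Br:7]>>COC[CH2:8][S@+:4](C)CC1OCCO1.[Br-:7]`. One bond forms, S4-C8, and one breaks, C8-Br7. In the products S4 bears a positive formal charge and three carbon neighbours, while Br7 stands alone as an anion. The step drawn here, read from left to right, is a bimolecular alkylation of a sulfide by an alkyl halide to a sulfonium salt.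

The forecaster pictured S4 attacking C8 from the side opposite Br7. The forecaster expected the primary carbon C8 to be open to that attack. It reasoned that the oxygen of the methoxy group would slightly deplete C8 and hinder the departure of bromide. It reasoned that the two ring oxygens would draw some electron density from S4. It thought that large, polarizable sulfur would stay a competent nucleophile. The forecaster concluded that the barrier would lie somewhat above that of the simplest sulfide and alkyl bromide. The forecaster reasoned that charge separation would cost energy and that the dielectric continuum would largely pay it back. The forecaster judged that a sulfonium-carbon bond would be of no special strength and that the step should end below the separated neutral molecules.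

The first number needs a convention: barriers are counted from the separated molecules; unless something else is named they are given in electronic energy, in a conductor-like polarizable continuum model of acetonitrile, at ωB97M-V/def2-TZVP//B3LYP-D3(BJ)/ma-def2-SVP (with p functions on hydrogen); the geometries were optimised in that medium too. On that count the saddle point stands at a barrier of 19.3 kcal/mol in electronic energy above the separated molecules at ωB97M-V/def2-TZVP//B3LYP-D3(BJ)/ma-def2-SVP (with p functions on hydrogen) in a conductor-like polarizable continuum model of acetonitrile. The blind forecast of 22.0 kcal/mol for the barrier in electronic energy above the separated molecules at ωB97M-V/def2-TZVP//B3LYP-D3(BJ)/ma-def2-SVP (with p functions on hydrogen) in a conductor-like polarizable continuum model of acetonitrile lies 2.7 kcal/mol over the calculated value.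

A second starting point is the complex that the two partners form. This count gives a barrier of 23.5 kcal/mol in electronic energy above the complex of the two partners at ωB97M-V/def2-TZVP//B3LYP-D3(BJ)/ma-def2-SVP (with p functions on hydrogen) in a conductor-like polarizable continuum model of acetonitrile. Counted from the complex of the two partners the barrier in electronic energy at B3LYP-D3(BJ)/ma-def2-SVP (with p functions on hydrogen) in a conductor-like polarizable continuum model of acetonitrile is 5.3 kcal/mol higher than counted from the separated molecules. The depth of the complex is no sharp number here: in a double-zeta basis close partners borrow each other's basis functions, and that lowers both the complex and the transition state by a few kcal/mol against the separated molecules.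

Next the geometries stay and the method changes. With the saddle point and the minima on both sides kept as optimised at B3LYP-D3(BJ)/ma-def2-SVP (with p functions on hydrogen), the barrier in electronic energy above the separated molecules in a conductor-like polarizable continuum model of acetonitrile comes to 12.6 kcal/mol at B3LYP-D3(BJ)/ma-def2-SVP (with p functions on hydrogen), 13.2 kcal/mol at B3LYP-D3(BJ)/def2-TZVP, 16.8 kcal/mol at PBE0-D3(BJ)/def2-TZVP, 19.9 kcal/mol at ωB97X-D/def2-TZVP and 19.3 kcal/mol at ωB97M-V/def2-TZVP.

The medium comes last among the settings. Going from the gas phase to a conductor-like polarizable continuum model of acetonitrile at B3LYP-D3(BJ)/ma-def2-SVP (with p functions on hydrogen), both on the geometries optimised in a conductor-like polarizable continuum model of acetonitrile, in electronic energy, lowers the barrier, counted from the separated molecules, by 6.2 kcal/mol. The two other media give a comparison of their own: going from the gas phase to a conductor-like polarizable continuum model of dichloromethane at B3LYP-D3(BJ)/ma-def2-SVP (with p functions on hydrogen), both on the geometries optimised in a conductor-like polarizable continuum model of acetonitrile, in electronic energy, lowers the barrier, counted from the separated molecules, by 5.4 kcal/mol, and going from the gas phase to a conductor-like polarizable continuum model of water at B3LYP-D3(BJ)/ma-def2-SVP (with p functions on hydrogen), both on the geometries optimised in a conductor-like polarizable continuum model of acetonitrile, in electronic energy, lowers the barrier, counted from the separated molecules, by 6.4 kcal/mol.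

What remains is where the step leads. The path closes with a reaction energy in electronic energy between the minima at the two ends of the path at ωB97M-V/def2-TZVP//B3LYP-D3(BJ)/ma-def2-SVP (with p functions on hydrogen) in a conductor-like polarizable continuum model of acetonitrile that comes to -5.5 kcal/mol. The geometry's method has a reaction energy in electronic energy between the minima at the two ends of the path at B3LYP-D3(BJ)/ma-def2-SVP (with p functions on hydrogen) in a conductor-like polarizable continuum model of acetonitrile that comes to -5.6 kcal/mol. The separated species show a reaction energy in electronic energy between the separate, relaxed molecules of the two sides at ωB97M-V/def2-TZVP//B3LYP-D3(BJ)/ma-def2-SVP (with p functions on hydrogen) in a conductor-like polarizable continuum model of acetonitrile that comes to -7.4 kcal/mol. The blind forecast of -4.0 kcal/mol for the reaction energy in electronic energy between the separate, relaxed molecules of the two sides at ωB97M-V/def2-TZVP//B3LYP-D3(BJ)/ma-def2-SVP (with p functions on hydrogen) in a conductor-like polarizable continuum model of acetonitrile lies 3.4 kcal/mol over the calculated value.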